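`CC(=O)[N-:5][N+:3](C)=[CH2:4].CNC(=O)[CH:9]=[CH2:2]`

An acetyl group sits on N5 and a methyl group on N3 of the azomethine imine `CC(=O)[N-:5][N+:3](C)=[CH2:4]`, and a methylcarbamoyl group sits on C9 of the alkene `CNC(=O)[CH:9]=[CH2:2]`; the product drawn is `CNC(=O)[C@@H:9]1[CH2:4][N:3](C)[N:5](C(C)=O)[CH2:2]1`. As drawn, from left to right, this step is a 1,3-dipolar cycloaddition of an azomethine imine to an alkene. In the azomethine imine, N5 carries the formal negative charge and its neighbour N3 the formal positive charge. N3 is also double-bonded to C4, a methylene end, so the three-atom chain has C4 and N5 as its termini and N3 at its centre. In the alkene, C9 bears one hydrogen and is double-bonded to C2, a methylene end. On the product side two bonds are new: C4-C9 forms between the methylene end of the azomethine imine and the substituted alkene carbon, and N5-C2 forms between the acylated nitrogen and the methylene end of the alkene. C4-N3 drops to a single bond, and C9-C2 drops to a single bond. The atoms C9, C4, N3, N5 and C2 make up a saturated five-membered ring. The product is a neutral molecule with formal charges on neither nitrogen, and C9 is a stereocentre, drawn in one configuration. Both levels are run on one set of geometries, from B3LYP-D3(BJ)/def2-SVP; by reaction energy is meant the difference between the separate, relaxed molecules of the two sides; the energies are electronic, in the gas phase. The reaction energy of this step is -47.4 kcal/mol at B3LYP-D3(BJ)/def2-SVP, -38.7 kcal/mol at B3LYP-D3(BJ)/def2-TZVP; the shift is +8.7 kcal/mol. Among the 238 steps counted for this class, the shift has its median at +8.8 kcal/mol; +8.0 kcal/mol to +10.1 kcal/mol holds eight of ten; among those counted, this step lies inside that span. Given a further step of the class, the class's rule gives its reaction energy at B3LYP-D3(BJ)/def2-TZVP as the one at B3LYP-D3(BJ)/def2-SVP plus 8.8 kcal/mol, allowing 1.3 kcal/mol (how far the span above reaches from its median); what the margin covers is the shift's spread among the counted steps, not the error of either level. Applied to this step, the rule turns -47.4 kcal/mol into -38.6 kcal/mol (plus 8.8 kcal/mol); the value computed at B3LYP-D3(BJ)/def2-TZVP is -38.7 kcal/mol; 0.1 kcal/mol apart, inside the margin.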